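The bonds to be made and broken can be read from the labelled reaction `O=Cc1ccc([C:3]#[N+:6][S-:1])cc1.[CH:9]#[CH:4]>>O=Cc1ccc(-[c:3]2[n:6][s:1][cH:4][cH:9]2)cc1`. The step drawn here, read from left to right, is a 1,3-dipolar cycloaddition of a nitrile sulfide to an alkyne. Two new bonds have to be made: C3-C9 forms between the carbon end of the nitrile sulfide unit and one alkyne carbon, and S1-C4 forms between the sulfur end of that unit and the other alkyne carbon. No bond on the way to the product has to be broken outright: no atom leaves, and every atom of both reactants ends up in the one product. C3-N6 and C9-C4 are triple bonds as drawn on the left and bonds of the ring on the right.

The nitrile sulfide `O=Cc1ccc([C:3]#[N+:6][S-:1])cc1` is a benzene ring with two groups para to each other: a formyl group and a chain of three atoms, C3, N6 and S1. C3 is joined to N6 by a triple bond and to a carbon of the benzene ring by a single bond. N6 carries a formal positive charge and is joined to S1 by a single bond. S1 is the end of the chain, carries a formal negative charge and bears no further group. The alkyne `[CH:9]#[CH:4]` is acetylene: C9 and C4 are joined by a triple bond, and each bears one hydrogen and no other group. Both alkyne carbons bear the same substituent, so the two ways of joining the reactants lead to one and the same product.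

The product `O=Cc1ccc(-[c:3]2[cH:9][cH:4][s:1][n:6]2)cc1` contains a five-membered ring made up of three carbons, one nitrogen and one sulfur. Around that ring the atoms run C3, N6, S1, C4, C9 and back to C3. C3 keeps the benzene ring as its substituent, and it is now also bonded to C9. C4 and C9 each keep their hydrogen, and C4 is now bonded to the sulfur S1. N6 and S1 bear no substituent on either side of the arrow. The formyl group stands on the benzene ring, away from the reacting atoms, and is drawn the same on both sides.

A bond's progress is the share made of its change in Wiberg bond order from end to end of the path; the energies, electronic, in the gas phase, at B3LYP-D3(BJ)/def2-SVP, count from the complex of the two partners. The step has a barrier of 12.3 kcal/mol and a reaction energy of -77.4 kcal/mol. The saddle point in numbers: C3-C9 2.28 Å (bond order 0.24) and S1-C4 2.78 Å (bond order 0.22). On the mean the two forming bonds have come 18% of their way at the saddle point; the 205 steps of its class computed alike show a median of 18%, eight of ten between 16% and 20%: this step lies inside that span. Up to a reaction energy of -75.4 kcal/mol, their median, these steps make up the more downhill half, with saddle points at a median of 17%; the other half at 19%: in this class the bonds have come less far at the saddle points of the more downhill steps; this step is of the more downhill half. Beside two other classes computed alike, from the most downhill on, each with its median reaction energy and the median of how far the bonds have come at its saddle points: this step's class, 205 steps: -75.4 kcal/mol, 18%; a rearrangement of an isocyanide to a nitrile, 195 steps: -19.3 kcal/mol, 61%; an ester pyrolysis (syn elimination of an acid from a carboxylic or carbonic ester), 54 steps: +9.6 kcal/mol, 53%. Eight of ten or more of the steps of this step's class keep within 2 points of its median; allow for as much on a next step of the class; less far the more downhill that next step is.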